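`C[Si](C)(C)Oc1cnc[c:4]([N:3]=[N+:1]=[N-:7])[n:8]1`

Let us start with the ring, because you can read all of this off the drawing. C4 is a ring carbon, and it carries the azide chain. Read that chain from the ring outward: N3 is bonded to C4, N1 stands in the middle with a formal positive charge, and N7 stands at the end with a formal negative charge. The ring nitrogen N8 is bonded to C4. On its other side, N8 is bonded to the ring carbon that bears the trimethylsilyloxy group, an oxygen linking the ring to a silicon with three methyl groups. Across the ring from N8 stands a second ring nitrogen.

Now put the two sides next to each other: `C[Si](C)(C)Oc1cnc[c:4]([N:3]=[N+:1]=[N-:7])[n:8]1>>C[Si](C)(C)Oc1cnc[c:4]2[n:3][n:1][n:7][n:8]12`. The step drawn here, read from left to right, is an azide-tetrazole ring closure.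

Compare left and right with me. The left side has a six-membered ring and an open chain of three nitrogens. The right side has a five-membered ring fused to that six-membered ring, and the formal charges are gone. The silyloxy group is drawn alike on both sides. One bond forms in the drawing, N8-N7. Trace the new ring yourself: it runs from C4 through N3, N1, N7 and N8 back to C4. That new bond is the one for you to watch along the path.

Two conventions before we walk it: unless something else is named, an energy here is an electronic energy at B3LYP-D3(BJ)/def2-SVP in the gas phase and a barrier is counted from the minimum at the reactant end of the path; the bond orders are of Wiberg's kind, in the IAO basis.

Take N8-N7 at a point on the climb: once 26% of the stretch of the path in which the bonds change lies behind, the electronic energy at B3LYP-D3(BJ)/def2-SVP in the gas phase has come to 20.9 kcal/mol above the minimum at the reactant end of the path; N8-N7 measures 2.19 Å (bond order 0.22).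

How high is the barrier? The calculation gives a 24.4 kcal/mol barrier at B3LYP-D3(BJ)/def2-SVP in the gas phase, in electronic energy, above the minimum at the reactant end of the path. Right beside it stands a 24.1 kcal/mol barrier at ωB97M-V/def2-TZVP//B3LYP-D3(BJ)/def2-SVP in the gas phase, in electronic energy, above the minimum at the reactant end of the path. The path runs in one stage.

Where does the transition state lie? 55% of the stretch of the path in which the bonds change lies before the transition state. Judged by how far the bond change has come at the transition state, 43% (under 40% early, over 60% late), the transition state is central; the per cent of the stretch says where it lies on the way, which is another measure.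

And what does N8-N7 measure at that spot? Here you find that once 55% of the stretch of the path in which the bonds change lies behind, the electronic energy at B3LYP-D3(BJ)/def2-SVP in the gas phase has come to 24.4 kcal/mol above the minimum at the reactant end of the path; N8-N7 measures 1.89 Å (bond order 0.52).

From the point at 55% of that stretch the energy has 16.2 kcal/mol yet to fall to the minimum at the product end of the path. The step as a whole carries a reaction energy of 8.2 kcal/mol at B3LYP-D3(BJ)/def2-SVP in the gas phase, in electronic energy, between the minima at the two ends of the path.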